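Start with the carbon end of the sulfine, `CC(C)(C)/[C:2](C)=[S+:3]/[O-:8]`: C2 carries a methyl group and a tert-butyl group, has no hydrogen on it, and is double-bonded to S3. S3 holds O8, and as drawn S3 bears the plus charge and O8 the minus charge. The other partner, `N#C[C:4]#[C:9]C#N`, is an alkyne with a cyano group on each of its two triple-bonded carbons, C4 and C9, and nothing else on them. The whole change as drawn is `CC(C)(C)/[C:2](C)=[S+:3]/[O-:8].N#C[C:4]#[C:9]C#N>>CC(C)(C)[C@@:2]1(C)[S:3][O:8][C:9](C#N)=[C:4]1C#N`.

The step drawn here, read from left to right, is a 1,3-dipolar cycloaddition of a sulfine (a thiocarbonyl oxide) to an alkyne.

Reading across the arrow, two bonds form. C2-C4 is a new bond, joining the carbon of the sulfine to one alkyne carbon. O8-C9 is the other new bond, joining the oxygen of the sulfine to the second alkyne carbon. Nothing on the drawing breaks outright. C2-S3 drops to a single bond. C4-C9 starts as a triple bond and ends as a double bond. S3 and O8 stay joined, drawn with a single line on both sides of the arrow, and the two formal charges are gone from the product.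

Walking round the product, the atoms run C2, S3, O8, C9, C4 and back to C2, so a five-membered ring closes, with sulfur and oxygen side by side in it. The methyl group and the tert-butyl group stay on C2, right next to the new bond to C4. C2 now has four different neighbours: methyl, tert-butyl, S3 and C4. The product is drawn with one configuration at that centre. The cyano groups also stay where they were, one on C4 and one on C9, and each now sits on a carbon of the ring double bond. The two ends of the alkyne carry the same group and part ways in their new partners: C4 takes a carbon, C9 takes an oxygen. No bond to a cyano nitrogen changes. At the saddle point the reacting atoms C2, S3, O8, C9 and C4 form a ring of five atoms.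

Energies are electronic, at B3LYP-D3(BJ)/def2-SVP in the gas phase, counted from the complex of the two partners; how far a bond has come means the share made of its change in Wiberg bond order between the path's two ends. 17.3 kcal/mol up to the saddle point, -48.8 kcal/mol from end to end of the path. At the saddle point C2-C4 measures 2.60 Å (bond order 0.20) and O8-C9 measures 1.81 Å (bond order 0.47). 31%: so far, on the mean, the two forming bonds have come at the saddle point; over 405 steps of the class, computed alike, the median is 30%, and the middle eight tenths run from 28% to 31%: this step lies at the upper edge of that span, within a point of its end. Halved at the median of their reaction energies, -57.5 kcal/mol, these steps show a median of 29% at the saddle points of the more downhill half and of 30% in the other half: within a point of each other: in this class the two halves do not part; this step is of the less downhill half. Three classes computed alike, in the order of their median reaction energies, each with that median and with the median of how far the bonds have come at its saddle points: this step's class, 405 steps: -57.5 kcal/mol, 30%; a [3,3]-sigmatropic rearrangement of an allylic imidate to an amide (the Overman type), 90 steps: -19.1 kcal/mol, 45%; a 1,5-shift of an acyl group between the two oxygens of an enol ester of a 1,3-dicarbonyl compound, 73 steps: +0.3 kcal/mol, 50%. In this step's class the bonds have come within 2 points of the class's median in eight of ten or more of the steps: so much to allow for on a next step of the class. A basis as small as def2-SVP describes oxidised sulfur poorly. With the geometries unchanged, a better level, ωB97M-V/def2-TZVP, gives this step a barrier of 22.8 kcal/mol and a reaction energy of -46.2 kcal/mol. At ωB97M-V/def2-TZVP the median reaction energy for this step's class would be about -50 kcal/mol in place of -57.5 kcal/mol.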